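`Cl/[CH:7]=[CH:3]\[CH:8]=[CH2:2].CO[C:9]1=[CH:5]CCC1=O`

Start with the ring of six reacting atoms: C2, C8, C3, C7, C9 and C5. You find four of them in the chlorodiene `Cl/[CH:7]=[CH:3]\[CH:8]=[CH2:2]`, where the chlorine stands on C7 and C2 is the methylene end. The other two belong to the enone `CO[C:9]1=[CH:5]CCC1=O`, where C9 carries the methoxy group and stands next to the carbonyl carbon.

What has to happen to reach `CO[C@@:9]12C(=O)CC[C@@H:5]1[CH2:2][CH:8]=[CH:3][C@H:7]2Cl`? Two bonds form. C2-C5 forms, and C7-C9 forms. C2-C8 drops to a single bond, C3-C7 drops to a single bond, and C5-C9 drops to a single bond. C8-C3 rises to a double bond. The saddle point through which all this passes is the endo one.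

Now you ask the obvious thing: how high is the barrier? Before any figure can mean something, you need a convention, and here it is: barriers are counted from the separated molecules; unless something else is named they are given in electronic energy, in the gas phase, at ωB97M-V/def2-TZVP//B3LYP-D3(BJ)/def2-SVP. With that settled, the calculation gives a barrier in electronic energy above the separated molecules at ωB97M-V/def2-TZVP//B3LYP-D3(BJ)/def2-SVP in the gas phase that comes to 28.0 kcal/mol.

Is that the one figure for this saddle point? Look at the starting point of the count. From where else can you count when two molecules meet? The same saddle point also has a barrier in electronic energy above the complex of the two partners at ωB97M-V/def2-TZVP//B3LYP-D3(BJ)/def2-SVP in the gas phase that comes to 28.7 kcal/mol.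

How far apart do the two zeros lie at the level of the geometry itself? There, counted from the complex of the two partners the barrier in electronic energy at B3LYP-D3(BJ)/def2-SVP in the gas phase is 4.3 kcal/mol higher than counted from the separated molecules. Keep basis-set superposition in mind: with a double-zeta basis, partners that sit close use each other's basis functions, so the complex and the saddle point both come out a few kcal/mol too low relative to the separated molecules.

Next question: what do other levels make of the same geometries? Nothing in the structures is touched; the energy alone is evaluated again. Set side by side, the barrier in electronic energy above the separated molecules in the gas phase, always with the saddle point and the minima on both sides as optimised at B3LYP-D3(BJ)/def2-SVP, comes to 16.3 kcal/mol at B3LYP-D3(BJ)/def2-SVP, 22.5 kcal/mol at B3LYP-D3(BJ)/def2-TZVP, 26.1 kcal/mol at M06-2X/def2-TZVP, 20.6 kcal/mol at PBE0-D3(BJ)/def2-TZVP and 28.0 kcal/mol at ωB97M-V/def2-TZVP.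

You can also read each of these against the geometry's own level, one at a time. With the same functional, going from B3LYP-D3(BJ)/def2-SVP to B3LYP-D3(BJ)/def2-TZVP//B3LYP-D3(BJ)/def2-SVP, in electronic energy in the gas phase, raises the barrier, counted from the separated molecules, by 6.2 kcal/mol. With another functional, going from B3LYP-D3(BJ)/def2-SVP to PBE0-D3(BJ)/def2-TZVP//B3LYP-D3(BJ)/def2-SVP, in electronic energy in the gas phase, raises the barrier, counted from the separated molecules, by 4.3 kcal/mol. And with a third, going from B3LYP-D3(BJ)/def2-SVP to M06-2X/def2-TZVP//B3LYP-D3(BJ)/def2-SVP, in electronic energy in the gas phase, raises the barrier, counted from the separated molecules, by 9.8 kcal/mol.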